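`[CH:1]#[N+:2][O-:3].C/[CH:6]=[N:7]/c1ccccc1>>C[C@@H:6]1[O:3][N:2]=[CH:1][N:7]1c1ccccc1`

`C=C[C:1]#[N+:2][O-:3].C/[CH:6]=[N:7]/c1ccccc1>>C=C[C:1]1=[N:2][O:3][C@@H:6](C)[N:7]1c1ccccc1`

Read from left to right, both reactions drawn here are of one class: each is a 1,3-dipolar cycloaddition of a nitrile oxide to an imine.

Same in both: the imine, and the reacting chain of the nitrile oxide. The imine carries a methyl group and one hydrogen on C6 and a phenyl group on N7. The nitrile oxide is the chain C1-N2-O3, with a formal plus charge on N2, a formal minus charge on O3, and C1-N2 drawn as a triple bond. Two bonds form in each reaction: C1-N7 and O3-C6. No bond breaks as drawn. N7-C6 drops to a single bond, and C1-N2 is drawn as a double bond in the product. The atoms C1, N2, O3, C6 and N7 thus make up a five-membered ring, and the formal charges are gone. C6 becomes a stereocentre, bearing methyl, hydrogen, O3 and N7.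

The one change is the group on C1: a hydrogen in the hydrogen member, a vinyl group in the vinyl member. It sits directly on an atom of the new bond C1-N7. The hydrogen member's product keeps its hydrogen on ring atom C1; the vinyl member's product keeps the vinyl group there, its carbon-carbon double bond drawn intact.

Every barrier below is computed at B3LYP-D3(BJ)/def2-SVP in the gas phase; a barrier means, for both members, the height above the separated molecules; one set of geometries, from B3LYP-D3(BJ)/def2-SVP, serves both kinds of energy, and the harmonic frequencies come from there too; a gap is called only where it is larger than 1.0 kcal/mol; for the free energies every molecule counts as an ideal gas at 1 atm and 298.15 K; at the saddle point the two molecules move as one: of two molecules' translation and rotation only one molecule's is left, and the free energy counts that loss where the electronic energy does not. In electronic energy the calculation gives 8.0 kcal/mol for the hydrogen member and 3.9 kcal/mol for the vinyl member, a gap of 4.1 kcal/mol with the vinyl member as the lower. The hydrogen member comes to a barrier of 20.6 kcal/mol in free energy, the vinyl member to one of 18.0 kcal/mol; between the two lies a gap of 2.6 kcal/mol, the vinyl member being the lower. The hydrogen member's barrier moves by +12.6 kcal/mol from electronic energy to free energy, the vinyl member's by +14.1 kcal/mol; the vinyl member's barrier less the hydrogen member's makes a gap of -4.1 kcal/mol before the change and of -2.6 kcal/mol after, a move of 1.5 kcal/mol. Over 70 counted pairs, made of 61 reactions of this class, a barrier's move has a median size of 13.1 kcal/mol, a gap's move one of 0.8 kcal/mol, and eight of ten gaps move by no more than 1.5 kcal/mol; of the 59 pairs with a called gap in electronic energy the order is the same in free energy for 46, the other way round for none and too close to call for 13; the class's count takes in this pair too. With a further pair of the class in view, the estimate of the gap in free energy is the gap in electronic energy, to within 1.5 kcal/mol in eight cases of ten; the barriers themselves move at least twice as far: 13.1 kcal/mol in the median against 0.8 kcal/mol; what is counted is what the change of the kind of energy does to a pair's gap, not the error of the harmonic treatment. Worked on this pair: a move of 1.5 kcal/mol, within the allowance of 1.5 kcal/mol; the vinyl member has the lower barrier in electronic energy and in free energy alike: the order holds.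

How often such an estimate holds was counted on some computed cases of the class; for further cases it may hold less often.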